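What has to be known before anything else is what is drawn: `[O:9]=[CH2:1].C=[C:8](C)[C:4](C)(CC)[NH2:7]>>[H]/[N:7]=[C:4](\C)CC.C=[C:8](C)[CH2:1][OH:9]`. The forecaster thought at once of a cyclic fragmentation of the retro-ene type.

What do the structures themselves settle? Two bonds form, C1-C8 and O9-H7, and two break, C8-C4 and H7-N7. C4-N7 rises to a double bond, and C1-O9 drops to a single bond. On the left of the arrow, C4 carries a methyl group, an ethyl group, the nitrogen and C8, while C8 carries a methyl group and a methylene end. On the right, C4 keeps its methyl and ethyl groups, N7 keeps one hydrogen, and H7 ends on O9. The reacting atoms form a ring of six atoms at the transition state. Partner A is `C=[C:8](C)[C:4](C)([NH2:7])CC`, which bears C4, H7, N7 and C8, and partner B is `[CH2:1]=[O:9]`, which bears C1 and O9.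

What can be said of the saddle point from these drawings alone? The forecaster reasoned that a strong carbon-carbon bond must be stretched well before the new bonds compensate. It expected a barrier of the order found for neutral thermal retro-ene fragmentations. The forecaster expected C8-C4 to be stretched at the saddle point, with O9-H7 still long. The forecaster argued that hydrogen transfer from nitrogen to oxygen would be almost thermoneutral, so that the hydrogen should sit roughly midway between the two atoms. The saddle point should be fairly symmetric overall, and the forecaster concluded that its position would be central.

Each of these claims needs its own number. Take the bond that breaks. The path opens with C8-C4 measuring 1.55 Å at the reactant end of the path and arrives at C8-C4 measuring 2.15 Å at the transition state. The forecast of 2.15 Å for C8-C4 came out exactly right, which counts as a hit.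

What of the oxygen that receives the hydrogen? The scale comes from O9-H7 measuring 0.99 Å at the product end of the path, and the distance to compare with it is O9-H7 measuring 1.57 Å at the transition state. The forecast of 1.30 Å for O9-H7 came out 0.27 Å too short.

What happens on the side that the hydrogen leaves? There the path holds H7-N7 measuring 1.02 Å at the reactant end of the path and H7-N7 measuring 1.06 Å at the transition state. The new carbon-carbon bond needs its pair of figures too: C1-C8 measuring 1.91 Å and C1-C8 measuring 1.52 Å at the product end of the path.

Lengths of four different bonds still leave one question open: how far has each change gone? That takes a measure of bonding. The bond orders are of Wiberg's kind, in the IAO basis and the charges are IAO charges, at B3LYP-D3(BJ)/def2-SVP. Two bonds keep their atoms throughout, and they show a bond order of 1.36 for C4-N7 at the transition state and a bond order of 1.44 for C1-O9. For the four bonds that form or break, the useful count is progress. C1-C8 has made 54% of its change in bond order, and C8-C4 has made 59% of its change in bond order. O9-H7 has made 20% of its change in bond order, and H7-N7 has made 22% of its change in bond order. The four forming and breaking bonds have made 39% of their change in bond order on average. The blind forecast that the transition state would be central does not hold: this is an early transition state.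

Which way has charge moved by this point? Partner A has given up 0.32 e of charge at the transition state, and partner B has taken up 0.32 e of charge at the transition state. On O9 the path shows a charge of -0.36 e on O9 at the reactant end of the path and a charge of -0.54 e on O9 at the transition state, and on N7 it shows a charge of -0.55 e on N7 at the reactant end of the path and a charge of -0.43 e on N7 at the transition state. Between the frontier orbitals, the gap from the HOMO of partner B to the LUMO of partner A at B3LYP-D3(BJ)/def2-SVP, 7.8 eV, is larger than the gap from the HOMO of partner A to the LUMO of partner B at B3LYP-D3(BJ)/def2-SVP, 5.2 eV.

Energies remain, and they need a stated footing: energies are given in electronic energy at M06-2X/def2-TZVP//B3LYP-D3(BJ)/def2-SVP in the gas phase, unless something else is named, and a barrier is counted from the separated molecules. What does it cost to bend the two partners into their shapes at the saddle point? The electronic distortion energy of partner A at B3LYP-D3(BJ)/def2-SVP in the gas phase, 56.9 kcal/mol, is larger than that of partner B, 14.6 kcal/mol. What do the two partners return once they meet in those shapes? Their contact brings an electronic interaction energy of -30.1 kcal/mol between the two distorted partners at the transition state at B3LYP-D3(BJ)/def2-SVP in the gas phase. What is the balance of the whole step? For that, the calculation has a -5.4 kcal/mol reaction energy in electronic energy between the separate, relaxed molecules of the two sides at M06-2X/def2-TZVP//B3LYP-D3(BJ)/def2-SVP in the gas phase.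

How high, then, is the barrier itself? The barrier in electronic energy above the separated molecules in the gas phase, always with the saddle point and the minima on both sides as optimised at B3LYP-D3(BJ)/def2-SVP, comes to 41.3 kcal/mol at B3LYP-D3(BJ)/def2-SVP, 51.6 kcal/mol at ωB97M-V/def2-TZVP and 49.9 kcal/mol at M06-2X/def2-TZVP. The blind forecast of 42.0 kcal/mol for the barrier in electronic energy above the separated molecules at M06-2X/def2-TZVP//B3LYP-D3(BJ)/def2-SVP in the gas phase came out 7.9 kcal/mol too low.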